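Let us put the step on the board and read it slowly. `COC(OC)/[CH:8]=[CH:9]\[CH:2]=[CH:7]/[CH:1]=[C:6]=O>>COC(OC)[C@@H:8]1[CH:9]=[CH:2][CH:7]=[CH:1][C:6]1=O` On the left we have an open chain of carbons running C8, C9, C2, C7, C1, C6. At one end stands C6, doubly bonded to its oxygen and also doubly bonded to C1. At the other end stands C8, which carries one hydrogen and the dimethoxymethyl group, a carbon bearing two methoxy groups and one hydrogen of its own. So the group that decorates this chain sits directly on one of the two atoms that have to meet.

Now the right-hand side. The new bond is C6-C8, and no bond breaks outright. The ring on the right has six atoms. C6 keeps its oxygen as a ketone, and C8 now holds four different partners: its hydrogen, the dimethoxymethyl group, C9 and C6. Around the ring the double bonds shift. C1-C7 rises to a double bond and C2-C9 rises to a double bond. C6-C1, C7-C2 and C9-C8 each drop to a single bond. As drawn, from left to right, this step is a six-electron ring closure of a dienylketene to a cyclohexa-2,4-dienone.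

We have three things to ask. How high is the saddle point between these two structures? From which point do we start counting? And what happens to that height if we keep the geometries and change the level?

Here on the board, energies are given in electronic energy at ωB97M-V/def2-TZVP//B3LYP-D3(BJ)/def2-SVP in the gas phase, unless something else is named, and a barrier is counted from the reactant at its lowest located minimum. For our ring closure the calculation finds a barrier in electronic energy above the reactant at its lowest located minimum at ωB97M-V/def2-TZVP//B3LYP-D3(BJ)/def2-SVP in the gas phase that comes to 18.3 kcal/mol.

The minimum at the reactant end of the path is a starting point of its own, and from there we have a barrier in electronic energy above the minimum at the reactant end of the path at ωB97M-V/def2-TZVP//B3LYP-D3(BJ)/def2-SVP in the gas phase that comes to 17.0 kcal/mol.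

Now we leave the structures alone and turn to the level of theory. The barrier in electronic energy above the reactant at its lowest located minimum in the gas phase, always with the saddle point and the minima on both sides as optimised at B3LYP-D3(BJ)/def2-SVP, comes to 15.1 kcal/mol at B3LYP-D3(BJ)/def2-SVP, 14.2 kcal/mol at B3LYP-D3(BJ)/6-31G(d), 15.4 kcal/mol at M06-2X/6-31G(d), 19.4 kcal/mol at ωB97X-D/6-311+G(d,p) and 18.3 kcal/mol at ωB97M-V/def2-TZVP.

Let us take these one at a time against the level of the geometries. Set against B3LYP-D3(BJ)/def2-SVP, B3LYP-D3(BJ)/6-31G(d)//B3LYP-D3(BJ)/def2-SVP moves the barrier, counted from the reactant at its lowest located minimum, by 0.9 kcal/mol, which counts as about the same, both in electronic energy in the gas phase. Next on the board, set against B3LYP-D3(BJ)/def2-SVP, M06-2X/6-31G(d)//B3LYP-D3(BJ)/def2-SVP moves the barrier, counted from the reactant at its lowest located minimum, by 0.3 kcal/mol, which counts as about the same, both in electronic energy in the gas phase. The third comparison is this one: set against B3LYP-D3(BJ)/def2-SVP, ωB97X-D/6-311+G(d,p)//B3LYP-D3(BJ)/def2-SVP raises the barrier, counted from the reactant at its lowest located minimum, by 4.3 kcal/mol, both in electronic energy in the gas phase.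

Where does the step lead? We look at the closed ring once more.

The closure has a -28.9 kcal/mol reaction energy in electronic energy between the minima at the two ends of the path at B3LYP-D3(BJ)/def2-SVP in the gas phase.

The closure also has a -28.5 kcal/mol reaction energy in electronic energy between the minima at the two ends of the path at ωB97M-V/def2-TZVP//B3LYP-D3(BJ)/def2-SVP in the gas phase.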